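`[CH2:3]=[CH:6][CH:7]=[CH2:9].C[N:4]=[O:1]>>C[N:4]1[CH2:3][CH:6]=[CH:7][CH2:9][O:1]1`

`CS(=O)(=O)/[CH:3]=[CH:6]/[CH:7]=[CH2:9].C[N:4]=[O:1]>>CS(=O)(=O)[C@@H:3]1[CH:6]=[CH:7][CH2:9][O:1][N:4]1C`

Taken from left to right as drawn, each of the two reactions is a hetero-Diels-Alder reaction of a diene with a heterodienophile.

Both the hydrogen member and the methylsulfonyl member have the same heterodienophile on the left-hand side: a methyl group on N4, and N4 double-bonded to O1. Beside it stands a diene, a chain of four carbons in the order C3, C6, C7, C9, with a double bond at each end of the chain. The right-hand side of each member is one molecule, a ring of six atoms: N4, C3, C6, C7, C9 and O1. Two new bonds stand in that ring: C3-N4 forms and C9-O1 forms. C6-C7 rises to a double bond. C3-C6 drops to a single bond, C7-C9 drops to a single bond and N4-O1 drops to a single bond. One group is changed from member to member, and it stands on C3. In the hydrogen member, that place on C3 holds a hydrogen atom. In the methylsulfonyl member, it holds a methylsulfonyl group, bonded through its sulfur. On the left-hand side, that group is on an end carbon of the diene, an atom whose bonds change. On the right-hand side, it is on the same atom, now a ring carbon bonded to N4.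

Reactants and products keep the structures optimised at B3LYP-D3(BJ)/def2-SVP, at whichever level their energy is computed; lower means more negative or less positive, and a lower member is named only where the two differ by more than 1.0 kcal/mol; the reaction energies compared are electronic ones, for the gas phase; a reaction energy is, for both members, the difference between the separate, relaxed molecules of the two sides, left-hand side subtracted from right-hand side.

At B3LYP-D3(BJ)/def2-SVP, -36.1 kcal/mol is computed as the reaction energy of the hydrogen member, -38.0 kcal/mol as that of the methylsulfonyl member, so that the methylsulfonyl member lies 1.9 kcal/mol lower.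

The hydrogen member's reaction energy at ωB97M-V/def2-TZVP amounts to -35.2 kcal/mol, the methylsulfonyl member's to -33.7 kcal/mol; the two differ by 1.5 kcal/mol, with the hydrogen member the lower.

The methylsulfonyl member's reaction energy less the hydrogen member's equals the energy of an exchange on paper, in which the methylsulfonyl member's reaction runs forwards and the hydrogen member's backwards.

From B3LYP-D3(BJ)/def2-SVP to ωB97M-V/def2-TZVP, +0.9 kcal/mol is the shift of the hydrogen member's reaction energy and +4.3 kcal/mol that of the methylsulfonyl member's; the difference reads -1.9 kcal/mol at B3LYP-D3(BJ)/def2-SVP and +1.5 kcal/mol at ωB97M-V/def2-TZVP and so changes by 3.4 kcal/mol.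

From 1,358 reactions of this class 1,499 pairs were formed and counted: a reaction energy shifts by 1.3 kcal/mol in the median, a difference by 0.5 kcal/mol (sizes only); eight in ten differences change by 1.3 kcal/mol at most; for the 1,075 pairs that can be ranked at B3LYP-D3(BJ)/def2-SVP, the ranking at ωB97M-V/def2-TZVP is the same in 960, reversed in 2 and too close to call in 113; this pair is one of the pairs counted for the class.

If a pair is a new one of this class, take the difference at ωB97M-V/def2-TZVP to be its value at B3LYP-D3(BJ)/def2-SVP: within 1.3 kcal/mol of that value eight times out of ten; of the 1,075 ranked pairs the ranking survives in 960; single reaction energies are shifted at least twice as much, 1.3 kcal/mol against 0.5 kcal/mol in the median; the accuracy of either level is not what these counts test.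

Carried over unchanged, this pair's difference would be off by 3.4 kcal/mol, outside the 1.3 kcal/mol allowed; the ranking is reversed: the methylsulfonyl member lies lower at B3LYP-D3(BJ)/def2-SVP, the hydrogen member at ωB97M-V/def2-TZVP.

How often such an estimate holds was counted on some computed cases of the class; for further cases it may hold less often.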